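`CO[C:4](=[CH2:7])[O:9][CH2:8][C:1]([N+](=O)[O-])=[CH2:2]`

What does exchanging the 4-pyridyl group on C1 for a nitro group do to the barrier of this rearrangement and to its transition state? The nitro member is drawn as `CO[C:4](=[CH2:7])[O:9][CH2:8][C:1]([N+](=O)[O-])=[CH2:2]>>CO[C:4]([CH2:7][CH2:2][C:1]([N+](=O)[O-])=[CH2:8])=[O:9]` and the 4-pyridyl member as `CO[C:4](=[CH2:7])[O:9][CH2:8][C:1](c1ccncc1)=[CH2:2]>>CO[C:4]([CH2:7][CH2:2][C:1](c1ccncc1)=[CH2:8])=[O:9]`. In both, C4 carries a methoxy group and is double-bonded to C7. The oxygen O9 on C4 leads through C8 to C1, which is double-bonded to C2. The chain C7, C4, O9, C8, C1, C2 has six atoms, and its two ends join: C7-C2 forms and O9-C8 breaks. In the drawn product C4-O9 rises to a double bond and C8-C1 rises to a double bond, while C7-C4 drops to a single bond and C1-C2 drops to a single bond. The one change stands on C1. That atom is bonded to C2, which gains the new bond, and to C8, which loses the old one.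

The forecaster reasoned that C7 would act as a nucleophilic carbon adding to C2. The forecaster argued that a strong pi-accepting group on C1 would make C2 an acceptor terminus and would stabilise the partial negative charge expected on C1. The nitro group should be exactly such a group, with its oxygens taking up the developing charge. The 4-pyridyl group should be a far weaker acceptor through its ring nitrogen, and its ordinary aryl conjugation should stabilise reactant and transition state roughly equally. The forecaster concluded that the nitro member would have the lower barrier, and it guessed a definite gap between the two.

Energies are given in electronic energy at ωB97M-V/def2-TZVP//B3LYP-D3(BJ)/def2-SVP in the gas phase and a barrier is counted from the reactant at its lowest located minimum, unless something else is named. The blind forecast that the nitro member would have the lower barrier holds: the barrier in electronic energy above the reactant at its lowest located minimum at ωB97M-V/def2-TZVP//B3LYP-D3(BJ)/def2-SVP in the gas phase for the nitro member, 18.6 kcal/mol, is lower than that for the 4-pyridyl member, 23.9 kcal/mol. As to the size of the difference, the blind forecast of 4.0 kcal/mol for the gap by which the nitro member would lie below the other, both barriers taken in electronic energy above the reactant at its lowest located minimum at ωB97M-V/def2-TZVP//B3LYP-D3(BJ)/def2-SVP in the gas phase, came out 1.3 kcal/mol too small, which counts as a hit. Put from one member to the other, the barrier in electronic energy above the reactant at its lowest located minimum at ωB97M-V/def2-TZVP//B3LYP-D3(BJ)/def2-SVP in the gas phase of the nitro member lies 5.3 kcal/mol below that of the 4-pyridyl member. For these two members, the barrier in electronic energy above the reactant at its lowest located minimum at B3LYP-D3(BJ)/def2-SVP in the gas phase for the nitro member, 14.7 kcal/mol, is lower than that for the 4-pyridyl member, 20.5 kcal/mol.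

Now to the transition state of each member. The bond orders are of Wiberg's kind, in the IAO basis, at B3LYP-D3(BJ)/def2-SVP. The group on C1 stands next to C8, and the bond to ask about at that atom is O9-C8. The share of its change in bond order that O9-C8 has made at the transition state of the 4-pyridyl member, 40%, is larger than that at the transition state of the nitro member, 27%. The new bond at C2 is C7-C2, and it stands with the other measures of progress: the two members are about the same in the mean share of their change in bond order that the two forming and breaking bonds have made, the share of its change in bond order that C7-C2 has made and the synchronicity, all at the transition state. Along the path, the transition state is early in both members. At the end of the step, the reaction energy in electronic energy between the reactant and the product, each at its lowest located minimum at ωB97M-V/def2-TZVP//B3LYP-D3(BJ)/def2-SVP in the gas phase for the nitro member, -39.3 kcal/mol, is lower than that for the 4-pyridyl member, -37.2 kcal/mol.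

Does the progress of O9-C8 at the transition state go along with the barrier in this pair?

In this pair the lower barrier in electronic energy above the reactant at its lowest located minimum at ωB97M-V/def2-TZVP//B3LYP-D3(BJ)/def2-SVP in the gas phase goes with the smaller share of its change in bond order that O9-C8 has made at the transition state.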